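Bonds to make and break in `C[C:1](/[CH:5]=[C:6](/c1cccc(C(F)(F)F)c1)[CH:8]=[CH2:3])=[C:7]=O>>C[C:1]1=[CH:5][C:6](c2cccc(C(F)(F)F)c2)=[CH:8][CH2:3][C:7]1=O`: the one new bond is C7-C3, and no link between two atoms is lost outright, the rest being changes of order. As drawn, from left to right, this step is a six-electron ring closure of a dienylketene to a cyclohexa-2,4-dienone. The reactant `[CH2:3]=[CH:8]/[C:6](=[CH:5]\[C:1](C)=[C:7]=O)c1cccc(C(F)(F)F)c1` is an open chain with a ketene at one end and a vinyl group at the other. C7 is the ketene carbon, double-bonded to its oxygen and to C1, and it bears no hydrogen. C1 carries a methyl group and a single bond to C5. C5 bears one hydrogen and is double-bonded to C6. C6 carries a phenyl ring with a trifluoromethyl group in the meta position, and a single bond to C8. C8, with one hydrogen, is double-bonded to C3, a terminal methylene carbon with two hydrogens. The product `C[C:1]1=[CH:5][C:6](c2cccc(C(F)(F)F)c2)=[CH:8][CH2:3][C:7]1=O` is a six-membered carbocycle, and C7-C3 closes it. C7-C1 drops to a single bond, C1-C5 rises to a double bond, C5-C6 drops to a single bond, C6-C8 rises to a double bond, and C8-C3 drops to a single bond. C7 is now a ring ketone carbon flanked by C1 and C3, and C3 is a ring methylene. A solvent model enters by single points alone, on the geometries optimised in the gas phase; each barrier stands above the minimum at the reactant end of the path; the barriers told here are electronic energies, all at B3LYP-D3(BJ)/def2-SVP. This step's barrier stands at 6.4 kcal/mol in the gas phase and at 6.1 kcal/mol in a conductor-like polarizable continuum model of toluene; that makes a shift of -0.3 kcal/mol. With 67 steps of this class counted, the barrier shifts by a median of -0.2 kcal/mol, in eight of ten steps by -0.3 kcal/mol to -0.1 kcal/mol; this step, itself counted, lies at the lower edge of that span. Should a further step of the class come up, the estimate of the barrier in the conductor-like model of toluene is the value in the gas phase less 0.2 kcal/mol, in most cases within 0.1 kcal/mol (so far does the span reach from its median); the margin is as wide as the shift scatters in the class and says nothing of a model's accuracy. Carried out on this step, the rule gives 6.4 kcal/mol less 0.2 kcal/mol, that is 6.2 kcal/mol, and the calculation in the conductor-like model of toluene has 6.1 kcal/mol, a distance of 0.1 kcal/mol, inside the margin; the barrier in the gas phase, left as it is, lies 0.3 kcal/mol from the value computed in the conductor-like model of toluene.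

How often such an estimate holds was counted on some computed cases of the class; for further cases it may hold less often.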